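The forecaster had the structures and the list of changing bonds in view, and it had access to none of the calculation's numbers, neither an energy nor a length. What lay before it was the reaction as drawn, `O=[C:9]1[CH2:7][C@@:2](C2CCCC2)(C(F)(F)F)[O:5]1>>O=[C:9]=[CH2:7].FC(F)(F)[C:2](C1CCCC1)=[O:5]`.

The step drawn here, read from left to right, is a [2+2] cycloreversion of a beta-lactone to a ketene and a carbonyl compound.

The reactant `O=[C:9]1[CH2:7][C@@:2](C2CCCC2)(C(F)(F)F)[O:5]1` is a beta-lactone with a four-membered ring. C9 is the carbonyl carbon of that ring, bonded to the methylene carbon C7 and to the ring oxygen O5. C2 stands between C7 and O5, and it carries the cyclopentyl group and the trifluoromethyl group. The products are the ketene `[CH2:7]=[C:9]=O` and the carbonyl compound `[O:5]=[C:2](C1CCCC1)C(F)(F)F`. Reading across the arrow, C7-C2 and O5-C9 break. C7-C9 rises to a double bond, and C2-O5 rises to a double bond.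

The forecaster reasoned that the step would trade two single bonds for two double bonds. Ketene was thought to be a poor home for bonding energy. The fragmentation should therefore be clearly uphill, and the transition state should resemble the products more than the reactant. The forecaster pictured the stretching of C7-C2 as a heterolysis. Negative charge left on C7 should spread onto the oxygen of the neighbouring carbonyl group at C9, while positive charge at C2 should be carried by the ring oxygen O5 and supported by the cyclopentyl group. The trifluoromethyl group on C2 should fight that cationic character by induction, and that should raise the barrier. The forecaster judged that this effect would leave the picture intact. It reasoned that putting the stretch mainly into O5-C9 would demand an acylium-like carbon and an alkoxide on a carbon bearing the trifluoromethyl group, which it thought a less favorable distribution, mistakenly counting that group as a drawback when in fact it stabilises an alkoxide. C7-C2 was therefore expected to be the longer of the two bonds at the transition state, and O5-C9 was expected to be stretched but still partly intact. The forecaster argued that the trifluoromethyl ketone would be a reluctant partner, and it expected this to push the barrier up as well. The transition state should then be late, with the ketene fragment nearly formed.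

The calculation takes up these questions one at a time. Its saddle point has a single imaginary frequency of 574i cm-1, and the path runs in one stage. The motion along that mode involves both ring bonds: C7-C2 makes up 45% of the stretching of the two breaking bonds in the imaginary mode, and O5-C9 makes up 55% of the stretching of the two breaking bonds in the imaginary mode.

The geometry comes next. For the bond between C7 and C2, the path runs from a C7-C2 distance of 1.55 Å at the reactant end of the path to a C7-C2 distance of 2.11 Å at the transition state. The forecast of 2.20 Å for C7-C2 was 0.09 Å too long, which counts as a hit. The bond between O5 and C9 runs from an O5-C9 distance of 1.38 Å at the reactant end of the path to an O5-C9 distance of 1.97 Å at the transition state. As for that distance, the forecast of 1.85 Å for O5-C9 was 0.12 Å too short, which counts as a hit.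

Lengths give one view of the saddle point, and bond orders give another. The charges are IAO charges and the bond orders are of Wiberg's kind, in the IAO basis, at B3LYP-D3(BJ)/def2-SVP. The bond order of O5-C9 at the transition state, 0.31, is smaller than that of C7-C2, 0.39. The other two ring bonds show a bond order of 1.34 for C7-C9 at the transition state and a bond order of 1.40 for C2-O5. Progress along the path can be read from the same quantities: C7-C2 has made 60% of its change in bond order, and O5-C9 has made 70% of its change in bond order. On average the two breaking bonds stand at 65% of their change in bond order. The blind forecast that the transition state would be late holds: this is a late transition state.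

The energy of the step remains. Energies are given in electronic energy with zero-point energy at ωB97M-V/def2-TZVP//B3LYP-D3(BJ)/def2-SVP in the gas phase, unless something else is named, and a barrier is counted from the reactant at its lowest located minimum. The overall balance of the step comes to a reaction energy in electronic energy with zero-point energy between the separate, relaxed molecules of the two sides at ωB97M-V/def2-TZVP//B3LYP-D3(BJ)/def2-SVP in the gas phase that comes to 28.4 kcal/mol. Going from the gas phase to a conductor-like polarizable continuum model of toluene at B3LYP-D3(BJ)/def2-SVP, in electronic energy, moves the barrier, counted from the reactant at its lowest located minimum, by 0.9 kcal/mol, which counts as about the same. Going from the gas phase to the SMD (solvation model based on density) continuum model of toluene at B3LYP-D3(BJ)/def2-SVP, in electronic energy, raises the barrier, counted from the reactant at its lowest located minimum, by 1.2 kcal/mol. Going from the gas phase to a conductor-like polarizable continuum model of acetonitrile at B3LYP-D3(BJ)/def2-SVP, in electronic energy, raises the barrier, counted from the reactant at its lowest located minimum, by 1.7 kcal/mol. Going from the gas phase to the SMD (solvation model based on density) continuum model of acetonitrile at B3LYP-D3(BJ)/def2-SVP, in electronic energy, raises the barrier, counted from the reactant at its lowest located minimum, by 2.2 kcal/mol.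

How high is the barrier itself across the functionals? On the geometries optimised at B3LYP-D3(BJ)/def2-SVP, the saddle point's and those of the minima on both sides, the barrier in electronic energy with zero-point energy above the reactant at its lowest located minimum in the gas phase comes to 51.1 kcal/mol at B3LYP-D3(BJ)/def2-SVP, 50.9 kcal/mol at B3LYP-D3(BJ)/6-31G(d), 54.7 kcal/mol at M06-2X/6-311+G(d,p), 57.3 kcal/mol at PBE0-D3(BJ)/def2-SVP and 54.6 kcal/mol at ωB97M-V/def2-TZVP. The blind forecast of 52.0 kcal/mol for the barrier in electronic energy with zero-point energy above the reactant at its lowest located minimum at ωB97M-V/def2-TZVP//B3LYP-D3(BJ)/def2-SVP in the gas phase was 2.6 kcal/mol too low.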